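`C[C:9](=[O:1])[CH:3]=[C:2]=[O:7].Brc1ccc([C:5]#[CH:10])cc1>>C[c:9]1[o:1][cH:10][c:5](-c2ccc(Br)cc2)[c:2](=[O:7])[cH:3]1`

`C[C:9](=[O:1])[CH:3]=[C:2]=[O:7].C[Si](C)(C)[C:5]#[CH:10]>>C[Si](C)(C)[c:5]1[c:2](=[O:7])[cH:3][c:9](C)[o:1][cH:10]1`

Read from left to right, both reactions drawn here are of one class: each is a [4+2] cycloaddition of an alpha-oxoketene with an alkyne to a 4H-pyran-4-one.

The 4-bromophenyl member and the trimethylsilyl member start from one and the same alpha-oxoketene, `C[C:9](=[O:1])[CH:3]=[C:2]=[O:7]`. Its chain runs from a methyl group through the ketone carbon C9, which carries O1, and the methine carbon C3 to the ketene carbon C2, which carries O7. The partner in each member is a terminal alkyne with the triple bond C5-C10, and C10 bears a hydrogen. In both members two bonds form: O1-C10 joins the ketone oxygen to the hydrogen-bearing alkyne carbon, and C2-C5 joins the ketene carbon to the substituted alkyne carbon. No bond is drawn as breaking. O1-C9 drops to a single bond, C3-C2 drops to a single bond, C9-C3 rises to a double bond, and C10-C5 drops from a triple to a double bond. The one group that is changed sits on C5, an atom that gains a bond. In the 4-bromophenyl member it is a benzene ring attached through a ring carbon, with bromine para to that attachment; in the trimethylsilyl member it is a silicon atom bearing three methyl groups. Each product holds a six-membered ring with one oxygen. Going round it from O1, the atoms are C9, C3, C2, C5 and C10. C2 carries O7 as a ring ketone, C9 the methyl group, C10 its hydrogen, and C5 the changed group.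

Each structure is the one optimised in the gas phase, and the solvent model is laid on it by a single point; two barriers that lie 1.0 kcal/mol or less apart count as too close to call; a barrier means, for both members, the height above the separated molecules; every barrier below is an electronic energy at B3LYP-D3(BJ)/def2-SVP.

In the gas phase, the 4-bromophenyl member has a barrier of 16.9 kcal/mol and the trimethylsilyl member one of 11.6 kcal/mol; between the two lies a gap of 5.3 kcal/mol, the trimethylsilyl member being the lower.

The barriers in a conductor-like polarizable continuum model of toluene are 18.7 kcal/mol for the 4-bromophenyl member and 13.5 kcal/mol for the trimethylsilyl member; the trimethylsilyl member's is the lower by 5.2 kcal/mol.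

Set against the gas phase, the conductor-like model of toluene moves the 4-bromophenyl member's barrier by +1.8 kcal/mol and the trimethylsilyl member's by +1.9 kcal/mol; with its sign, as the trimethylsilyl member's barrier less the 4-bromophenyl member's, the gap reads -5.3 kcal/mol and then -5.2 kcal/mol: a move of 0.1 kcal/mol.

For the 299 pairs counted in this class, which 216 reactions make up, the same change of medium moves a barrier by 1.4 kcal/mol in the median and a pair's gap by 0.2 kcal/mol, sizes without sign; eight of ten gaps move by 0.4 kcal/mol or less; of the 196 pairs whose gap is called in the gas phase, the order is kept in the conductor-like model of toluene by 181, turned round by none and too close to call for 15; this pair is one of those counted.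

With a further pair of the class in view, what the gap is in the gas phase serves as the estimate in the conductor-like model of toluene, and 0.4 kcal/mol is what eight of ten keep within; a barrier by itself moves by 1.4 kcal/mol in the median, at least twice as far as a gap (0.2 kcal/mol); how true the continuum model is lies outside these numbers.

For this pair the gap's move is 0.1 kcal/mol: within the 0.4 kcal/mol of eight in ten; and the order stands: the lower barrier is the trimethylsilyl member's in the gas phase and in the conductor-like model of toluene.

How often such an estimate holds was counted on some computed cases of the class; for further cases it may hold less often.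

Outside that comparison, on the same geometries, the more reliable ωB97M-V/def2-TZVP gives gas-phase barriers of 25.0 kcal/mol for the 4-bromophenyl member and 20.0 kcal/mol for the trimethylsilyl member.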